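Let us begin with what our forecaster had on the board: the two structures, the bonds that change, the level, the medium and the question. It had no number of the calculation in front of it, no energy, no length and no charge. So we put up the same thing it saw.

`COC/[CH:6]=[CH:8]/[C:9](C)(C)[S:1][C:5]#[N:7]>>COC[C@H:6]([CH:8]=[C:9](C)C)[N:7]=[C:5]=[S:1]`

As drawn, from left to right, this step is a [3,3]-sigmatropic rearrangement of an allylic cyanate or thiocyanate to an isocyanate or isothiocyanate.

Let us read the left side slowly. A methoxymethyl group stands on C6, and C6 is double-bonded to C8. C8 is joined to C9, which carries two methyl groups and S1. S1 is bonded to C5, and C5 is triple-bonded to N7. On the right side, N7 is bonded to C6, and the chain N7, C5, S1 is cumulated. The new bond is N7-C6, and S1-C9 breaks. C6-C8 drops to a single bond, C8-C9 rises to a double bond, and C5-S1 rises to a double bond as well. The reacting atoms S1, C5, N7, C6, C8 and C9 make a ring of six atoms at the transition state.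

Now for the forecaster's reasoning. The forecaster reasoned that the tertiary carbon C9 could tolerate partial positive character. It thought that this should make S1-C9 easier to stretch. The forecaster pictured a somewhat dissociative geometry at the transition state, with S1-C9 stretched past N7-C6. The forecaster concluded that the tertiary carbon should ease the barrier. The forecaster guessed one value for that barrier and one length for each of the two bonds. The forecaster expected the step to be exothermic and the tertiary carbon to favour the breaking of S1-C9. It concluded that the transition state should be central, neither clearly early nor clearly late.

That is everything on the board from the structures alone, so we now turn to the calculation and take one item at a time. We need a convention for the energies. The level is ωB97M-V/def2-TZVP//B3LYP-D3(BJ)/def2-SVP in the gas phase, the energies are given in enthalpy and a barrier is counted from the minimum at the reactant end of the path, unless something else is named.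

For the overall balance of the step, we write down a reaction energy of -2.5 kcal/mol between the minima at the two ends of the path, in enthalpy at ωB97M-V/def2-TZVP//B3LYP-D3(BJ)/def2-SVP in the gas phase. For the climb to the saddle point, the calculation gives a barrier that comes to 21.0 kcal/mol above the minimum at the reactant end of the path, in enthalpy at ωB97M-V/def2-TZVP//B3LYP-D3(BJ)/def2-SVP in the gas phase. The blind forecast of 21.0 kcal/mol for the barrier in enthalpy above the minimum at the reactant end of the path at ωB97M-V/def2-TZVP//B3LYP-D3(BJ)/def2-SVP in the gas phase is exactly the calculated value and counts as a hit.

Next comes the geometry, one bond at a time. Take the breaking bond: we start with S1-C9 measuring 1.92 Å at the reactant end of the path and then reach S1-C9 measuring 2.83 Å at the transition state. The forecast of 2.55 Å for S1-C9 is 0.28 Å shorter than the calculated value.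

Now the new bond, where the optimised structures have N7-C6 measuring 1.45 Å at the product end of the path and N7-C6 measuring 2.23 Å at the transition state. The forecast of 2.15 Å for N7-C6 is 0.08 Å shorter than the calculated value and counts as a hit.

Distances are only part of what we want on the board, so we turn to the electrons. Bond orders are Wiberg bond orders in the IAO basis and charges are IAO charges, at B3LYP-D3(BJ)/def2-SVP.

Charges make sense in pairs, so we set each reactant value beside its saddle-point value. We note a charge of 0.18 e on S1 at the reactant end of the path against a charge of -0.10 e on S1 at the transition state. Beside that we write a charge of -0.25 e on N7 at the reactant end of the path against a charge of -0.35 e on N7 at the transition state. The carbon that receives the nitrogen has a charge of -0.14 e on C6 at the reactant end of the path against a charge of 0.00 e on C6 at the transition state.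

Now we go around the ring at the saddle point. The two bonds that are made and broken carry a bond order of 0.25 for N7-C6 and a bond order of 0.19 for S1-C9. In the thiocyanate unit we find a bond order of 1.52 for C5-S1 and a bond order of 2.40 for N7-C5. Along the allyl carbons stand a bond order of 1.49 for C9-C8 and a bond order of 1.41 for C8-C6.

How far has each bond come? N7-C6 has made 26% of its change in bond order, and S1-C9 has made 78% of its change in bond order. S1-C9 is further along than N7-C6 at the transition state. Along the path S1-C9 changes before N7-C6, and the path runs in one stage. The calculation also assigns a synchronicity of 0.50 at the transition state. On average the two forming and breaking bonds stand at 52% of their change in bond order at the transition state.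

One item remains on the board, the position of the saddle point along the path: the blind forecast that the transition state would be central holds: the transition state is central.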